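Which ways can `[CH2-]/[N+](C)=C\C(C)=O` and `C/C=C\CC#N` combine, and what barrier does each way have? Path 3 serves as the drawn example: `C/[N+:6]([CH2-:9])=[CH:3]/[C:5](C)=[O:4].C/[CH:1]=[CH:10]\CC#N>>C[N:6]1[CH2:9][C@H:1](C)[C@H:10](CC#N)[C@H:3]1[C:5](C)=[O:4]`. In the first molecule the nitrogen N6 carries a methyl group and a formal positive charge. It stands between two carbons: C9, a methylene end with the formal negative charge, and C3, joined to N6 by a double bond. C3 also carries the acetyl group, with its carbonyl carbon C5 and oxygen O4, while C9 carries hydrogens alone. In the second molecule the double bond C1-C10, drawn cis, has a methyl group on C1 and a cyanomethyl group on C10. Each end of the first molecule must bond to one alkene carbon, and C1-C10 and C3-N6 each drop to a single bond.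

That leaves two ways to pair the atoms. On path 3 and path 4, C3-C10 and C9-C1 form, joining the acetyl-bearing carbon to the carbon with the cyanomethyl group. On path 2 and path 1, C3-C1 and C9-C10 form, joining it to the carbon with the methyl group. Each pairing comes in two shapes, named with methyl as the reference group: path 3 and path 1 are endo, path 4 and path 2 are exo, and all four are s-cis at the carbonyl group on C3. Path 3 ends in `CC(=O)[C@@H]1[C@@H](CC#N)[C@@H](C)CN1C`, path 4 in `CC(=O)[C@@H]1[C@H](CC#N)[C@H](C)CN1C`, path 2 in `CC(=O)[C@@H]1[C@H](C)[C@H](CC#N)CN1C` and path 1 in `CC(=O)[C@@H]1[C@@H](C)[C@@H](CC#N)CN1C`. Two questions stand open. How far has each new bond come at each transition state, and how high is each barrier?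

The bond orders are of Wiberg's kind, in the IAO basis and the charges are IAO charges, at B3LYP-D3(BJ)/def2-SVP. Take path 3: C3-C10 has made 24% of its change in bond order at the transition state of path 3, and C9-C1 has made 42% of its change in bond order. At that point C3 and C9 carry a charge of -0.18 e on C3 and a charge of -0.19 e on C9. Path 4 is next: C3-C10 has made 23% of its change in bond order at the transition state of path 4, and C9-C1 has made 44% of its change in bond order. Its C3 and C9 carry a charge of -0.19 e on C3 and a charge of -0.18 e on C9. Path 2 brings the other pair of bonds: C3-C1 has made 23% of its change in bond order at the transition state of path 2, and C9-C10 has made 40% of its change in bond order. Its C3 and C9 carry a charge of -0.19 e on C3 and a charge of -0.19 e on C9. Path 1 has that pair too: C3-C1 has made 27% of its change in bond order at the transition state of path 1, and C9-C10 has made 38% of its change in bond order. Its C3 and C9 carry a charge of -0.18 e on C3 and a charge of -0.21 e on C9.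

Now the barriers, with one convention: here the level is ωB97M-V/def2-TZVP//B3LYP-D3(BJ)/def2-SVP in the gas phase, energies are told in electronic energy and a barrier is measured from the separated molecules, save where something else is named. Put side by side, in rising order of the barrier in electronic energy above the separated molecules at ωB97M-V/def2-TZVP//B3LYP-D3(BJ)/def2-SVP in the gas phase: path 4, 3.3 kcal/mol, and path 2, 3.9 kcal/mol, about the same; path 3, 5.4 kcal/mol, and path 1, 5.8 kcal/mol, about the same. Set against path 4, the barrier in electronic energy above the separated molecules at ωB97M-V/def2-TZVP//B3LYP-D3(BJ)/def2-SVP in the gas phase of path 3 lies 2.1 kcal/mol above that of path 4. Path 1 gets the same comparison: the barrier in electronic energy above the separated molecules at ωB97M-V/def2-TZVP//B3LYP-D3(BJ)/def2-SVP in the gas phase of path 1 lies 2.5 kcal/mol above that of path 4. The whole series spans a range of 2.5 kcal/mol between the lowest and the highest value of the barrier in electronic energy above the separated molecules at ωB97M-V/def2-TZVP//B3LYP-D3(BJ)/def2-SVP in the gas phase in the series. For the verdict, the barrier in electronic energy above the separated molecules at ωB97M-V/def2-TZVP//B3LYP-D3(BJ)/def2-SVP in the gas phase of path 4 and that of path 2 lie 0.6 kcal/mol apart, which counts as about the same. Path 4 and path 2 lie too close to name a winner. On the product side, in rising order of the reaction energy in electronic energy between the separate, relaxed molecules of the two sides at ωB97M-V/def2-TZVP//B3LYP-D3(BJ)/def2-SVP in the gas phase: path 3, -58.6 kcal/mol; path 2, -57.1 kcal/mol, and path 1, -57.0 kcal/mol, and path 4, -57.0 kcal/mol, about the same.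

What sets the transition states apart? For the pair C3-C10 and C9-C1, at the transition state of path 3, C9-C1 is further along than C3-C10, and at the transition state of path 4, C9-C1 is further along than C3-C10. For the pair C3-C1 and C9-C10, at the transition state of path 2, C3-C1 is less advanced than C9-C10. And where on the way to the products do these saddle points stand? In the calculation, the transition state is early in all four paths.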